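`C[S@@+:5]([CH2-:3])[CH2:8][CH3:6]`

Sulfur S5 in `C[S@@+:5]([CH2-:3])[CH2:8][CH3:6]` bears a formal positive charge and three carbon groups: a methyl group, the methylene carbon C3 with a formal negative charge, and an ethyl group joined through C8, whose terminal carbon C6 carries H6. The step as drawn is `C[S@@+:5]([CH2-:3])[CH2:8][CH3:6]>>C[S:5][CH3:3].[CH2:8]=[CH2:6]`. As drawn, from left to right, this step is an alpha',beta elimination of a free sulfonium ylide over five centres, the ylide carbon taking the beta hydrogen, giving an alkene and a sulfide. On the left stands one molecule, the ylide; on the right stand two, the sulfide, dimethyl sulfide, and the alkene, ethene. H6-C3 is the new bond on the product side. H6-C6 and C8-S5 are gone. H6 passes from C6 to C3, and C3, now with three hydrogens, is one of two methyl groups on S5. C6-C8 rises to a double bond, with two hydrogens on each of its carbons. In the sulfide, S5 is neutral with two carbon neighbours, and C3 is neutral too. The energies are electronic, in the gas phase; each reaction energy is taken between the separate, relaxed molecules of the two sides; the geometries come from B3LYP-D3(BJ)/def2-SVP and stay the same at both levels. At B3LYP-D3(BJ)/def2-SVP this step's reaction energy is -29.0 kcal/mol; at B3LYP-D3(BJ)/def2-TZVP it is -26.4 kcal/mol, a shift of +2.6 kcal/mol. Among the 50 steps counted for this class, the median shift is +2.0 kcal/mol, with eight of ten between +0.7 kcal/mol and +2.6 kcal/mol; this step is among those counted and lies at the upper end of that span. For a further step of this class, add 2.0 kcal/mol to its reaction energy at B3LYP-D3(BJ)/def2-SVP to estimate the one at B3LYP-D3(BJ)/def2-TZVP, with a margin of 1.3 kcal/mol (how far that span reaches from its median); such a margin covers the move from one level to the other and says nothing of the error left at the second. On this step: -29.0 kcal/mol plus 2.0 kcal/mol gives -27.0 kcal/mol, against -26.4 kcal/mol at B3LYP-D3(BJ)/def2-TZVP; the difference, 0.6 kcal/mol, is inside the margin.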